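`CO/[CH:5]=[CH:7]/[CH:3]=[CH2:4].CS(=O)(=O)/[CH:8]=[CH:9]/C`

Six carbon atoms make up the ring in which the bonds change at the saddle point: C4, C3, C7 and C5 of the diene `CO/[CH:5]=[CH:7]/[CH:3]=[CH2:4]`, and C8 and C9 of the sulfone `CS(=O)(=O)/[CH:8]=[CH:9]/C`. The methoxy group stands on C5, the methylsulfonyl group on C8, and a methyl group on C9.

What has to happen to reach the product `CO[C@@H:5]1[CH:7]=[CH:3][CH2:4][C@@H:9](C)[C@@H:8]1S(C)(=O)=O`? C4-C9 forms and C5-C8 forms. C4-C3, C7-C5 and C9-C8 each drop to a single bond, and C3-C7 rises to a double bond. The product is a cyclohexene that bears its three groups on neighbouring carbons. The approach found for the saddle point is endo.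

Before any energy can be named, the convention has to be fixed. Here the level is B3LYP-D3(BJ)/def2-SVP in the gas phase and the energies are given in electronic energy, unless something else is named; a barrier is counted from the separated molecules. The saddle point and the minima on both sides were optimised at that level; each other level enters as a single point on those structures.

How high is the barrier, and how does the number depend on the level that is named with it? The geometry's own level yields a barrier in electronic energy above the separated molecules at B3LYP-D3(BJ)/def2-SVP in the gas phase that comes to 8.0 kcal/mol.

What remains when the dispersion term is left out and the basis set is kept? The single points lead to a barrier in electronic energy above the separated molecules at B3LYP/def2-SVP//B3LYP-D3(BJ)/def2-SVP in the gas phase that comes to 20.9 kcal/mol.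

What does the other basis set give when the dispersion term is kept? The answer is a barrier in electronic energy above the separated molecules at B3LYP-D3(BJ)/def2-TZVP//B3LYP-D3(BJ)/def2-SVP in the gas phase that comes to 15.6 kcal/mol.

How does the energy of the product side stand at the same three levels? At the geometry's own level the step has a reaction energy in electronic energy between the separate, relaxed molecules of the two sides at B3LYP-D3(BJ)/def2-SVP in the gas phase that comes to -44.6 kcal/mol. The second level yields a reaction energy in electronic energy between the separate, relaxed molecules of the two sides at B3LYP/def2-SVP//B3LYP-D3(BJ)/def2-SVP in the gas phase that comes to -32.0 kcal/mol. The third comes with a reaction energy in electronic energy between the separate, relaxed molecules of the two sides at B3LYP-D3(BJ)/def2-TZVP//B3LYP-D3(BJ)/def2-SVP in the gas phase that comes to -33.3 kcal/mol.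

What is the share of the dispersion term in the barrier? As computed, at B3LYP-D3(BJ)/def2-SVP, in electronic energy, the D3(BJ) dispersion term lowers the barrier, counted from the separated molecules, by 13.0 kcal/mol.

Which way, and by how much, is the shift with the basis set? For this saddle point, set against B3LYP-D3(BJ)/def2-SVP, B3LYP-D3(BJ)/def2-TZVP//B3LYP-D3(BJ)/def2-SVP raises the barrier, counted from the separated molecules, by 7.6 kcal/mol, both in electronic energy in the gas phase. Outside that comparison, ωB97M-V/def2-TZVP, which benchmarks usually find more accurate, gives this step a barrier of 17.9 kcal/mol and a reaction energy of -42.6 kcal/mol on the same geometries.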